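`CC(C)(C)[C-:4]([N+:9]#[C:5]C)[C:7](C)=[O:8]>>CC(C)(C)[c:4]1[n:9][c:5](C)[o:8][c:7]1C`

`C[C:5]#[N+:9][C-:4](C)[C:7](C)=[O:8]>>C[c:5]1[n:9][c:4](C)[c:7](C)[o:8]1`

The two reactions drawn here belong to one class: read from left to right, each is a ring closure of a C-acyl nitrile ylide to an oxazole.

Same core in the tert-butyl member and the methyl member: a chain running C5, N9, C4, C7, O8. C5 carries a methyl group and is triply bonded to N9, which bears the formal positive charge. N9 is singly bonded to C4, which bears the formal negative charge. C4 is singly bonded to C7, the carbonyl carbon of an acetyl group, and C7 is double-bonded to O8.

Both reactions join the two ends of that chain: C5-O8 forms, and this one new bond closes the ring. Nothing breaks outright. In the same step, C5-N9 drops from a triple to a double bond, C7-O8 drops to a single bond, and C4-C7 rises to a double bond.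

The one changed group sits on C4: tert-butyl in the tert-butyl member, methyl in the methyl member. C4 is an atom of the new ring, outside the new bond. It is bonded to N9 and C7, and each of these is bonded to one end of C5-O8.

Each product is a neutral oxazole, a five-membered ring of one oxygen, one nitrogen and three carbons. C5 and C7 keep their methyl groups, and C4 keeps the varied group.

The numbers compared are electronic energies at B3LYP-D3(BJ)/def2-SVP; which barrier is the lower is said only for gaps over 1.0 kcal/mol; no structure is optimised anew in the solvent model: the geometries are the gas-phase ones; the two barriers have the same kind of zero: the reactant at its lowest located minimum.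

In the gas phase, the tert-butyl member has a barrier of 6.3 kcal/mol and the methyl member one of 2.1 kcal/mol, a gap of 4.2 kcal/mol with the methyl member as the lower.

In a conductor-like polarizable continuum model of acetonitrile the calculation gives 6.9 kcal/mol for the tert-butyl member and 3.6 kcal/mol for the methyl member, a gap of 3.3 kcal/mol with the methyl member as the lower.

Between the gas phase and the conductor-like model of acetonitrile the two barriers move by +0.6 kcal/mol (the tert-butyl member) and +1.5 kcal/mol (the methyl member); with its sign, as the methyl member's barrier less the tert-butyl member's, the gap reads -4.2 kcal/mol and then -3.3 kcal/mol: a move of 0.9 kcal/mol.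

Taking the counted pairs of the class together, 39 pairs of 40 reactions, a single barrier moves by a median of 1.4 kcal/mol, the gap of a pair by a median of 0.5 kcal/mol, signs left aside; eight of ten gaps stay within 1.1 kcal/mol; where the gap is called in the gas phase, in 22 pairs, the order holds in the conductor-like model of acetonitrile in 14, turns in none and is too close to call in 8; this pair is one of those counted.

For a further pair of this class, the gap in the gas phase carries over to the conductor-like model of acetonitrile as it is, within 1.1 kcal/mol in eight cases of ten; a barrier by itself moves by 1.4 kcal/mol in the median, at least twice as far as a gap (0.5 kcal/mol); these numbers are on the change of medium alone, not on how true the continuum model is.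

This pair's gap moves by 0.9 kcal/mol, within the allowance of 1.1 kcal/mol; the methyl member has the lower barrier in the gas phase and in the conductor-like model of acetonitrile alike: the order holds.

How often such an estimate holds was counted on some computed cases of the class; for further cases it may hold less often.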